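Which bonds change when `C=CC[N+:8](=[CH2:6])[O-:4]` meets `[CH2:9]=[C:3](C)CC`, and what differs between the ways the two can join?

Let us begin with the bonds. Two bonds have to form: C6 and O4, both attached to N8, each take one of the alkene carbons, C3 and C9. C6-N8 drops to a single bond, and so does C9-C3. N8 carries the allyl group, C3 carries the methyl and ethyl groups, and C9 is a methylene end.

The two ends of the alkene can pair up in two ways. With O4 on the substituted carbon C3, the new bonds are C6-C9 and O4-C3, as in `C=CC[N+:8](=[CH2:6])[O-:4].CC[C:3](C)=[CH2:9]>>C=CC[N:8]1[CH2:6][CH2:9][C@:3](C)(CC)[O:4]1`. With O4 on the methylene end C9, the new bonds are C6-C3 and O4-C9, as in `C=CC[N+:8](=[CH2:6])[O-:4].CC[C:3](C)=[CH2:9]>>C=CC[N:8]1[CH2:6][C@:3](C)(CC)[CH2:9][O:4]1`. Each product holds a ring of five atoms, with O4 bonded to N8. Each pairing also goes by two names, endo and exo. That makes four paths: the exo substituted carbon at oxygen path, the endo substituted carbon at carbon path, the endo substituted carbon at oxygen path and the exo substituted carbon at carbon path.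

How long are the forming bonds at each transition state, and how far have they come? How high is each barrier, and what goes with the gaps between them?

We need a measure for the progress of a bond: the bond orders are of Wiberg's kind, in the IAO basis, at B3LYP-D3(BJ)/def2-SVP. Taking the paths in turn, the calculation has C6-C9 at 2.18 Å and O4-C3 at 2.20 Å at the transition state of the exo substituted carbon at oxygen path, and on average the two forming bonds stand at 36% of their change in bond order. Moving to the other pairing, the optimised structure has C6-C3 at 2.15 Å and O4-C9 at 2.12 Å at the transition state of the endo substituted carbon at carbon path, and on average the two forming bonds stand at 40% of their change in bond order. Back with O4 on C3, we meet C6-C9 at 2.16 Å and O4-C3 at 2.18 Å at the transition state of the endo substituted carbon at oxygen path, and on average the two forming bonds stand at 36% of their change in bond order. The remaining structure has C6-C3 at 2.12 Å and O4-C9 at 2.10 Å at the transition state of the exo substituted carbon at carbon path, and on average the two forming bonds stand at 41% of their change in bond order.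

Now for the energies. The level is ωB97M-V/def2-TZVP//B3LYP-D3(BJ)/def2-SVP in the gas phase, the energies are given in electronic energy and a barrier is counted from the separated molecules, unless something else is named. In the calculation, in rising order of the barrier in electronic energy above the separated molecules at ωB97M-V/def2-TZVP//B3LYP-D3(BJ)/def2-SVP in the gas phase: the exo substituted carbon at oxygen path, 11.9 kcal/mol; the endo substituted carbon at oxygen path, 13.9 kcal/mol; the endo substituted carbon at carbon path, 16.6 kcal/mol; the exo substituted carbon at carbon path, 18.0 kcal/mol.

Take the two paths with O4 on C3. The exo substituted carbon at oxygen path is favoured over the endo substituted carbon at oxygen path, of the paths computed, and the barrier in electronic energy above the separated molecules at ωB97M-V/def2-TZVP//B3LYP-D3(BJ)/def2-SVP in the gas phase of the exo substituted carbon at oxygen path lies 2.0 kcal/mol below that of the endo substituted carbon at oxygen path. Across the pairings, the calculation finds that the barrier in electronic energy above the separated molecules at ωB97M-V/def2-TZVP//B3LYP-D3(BJ)/def2-SVP in the gas phase of the endo substituted carbon at carbon path lies 4.7 kcal/mol above that of the exo substituted carbon at oxygen path. For the two exo paths, the barrier in electronic energy above the separated molecules at ωB97M-V/def2-TZVP//B3LYP-D3(BJ)/def2-SVP in the gas phase of the exo substituted carbon at carbon path lies 6.1 kcal/mol above that of the exo substituted carbon at oxygen path.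

How evenly do the two new bonds form in each structure? In rising order of the synchronicity at the transition state: the endo substituted carbon at oxygen path, 0.88, and the exo substituted carbon at oxygen path, 0.89, about the same; the endo substituted carbon at carbon path, 0.95, and the exo substituted carbon at carbon path, 0.95, about the same.

Where on its path does each transition state stand? The transition state of the exo substituted carbon at oxygen path is early, and the transition state of the endo substituted carbon at oxygen path is early. The transition state of the endo substituted carbon at carbon path is early, and the transition state of the exo substituted carbon at carbon path is central.

That leaves the products. As computed, in rising order of the reaction energy in electronic energy between the separate, relaxed molecules of the two sides at ωB97M-V/def2-TZVP//B3LYP-D3(BJ)/def2-SVP in the gas phase: the endo substituted carbon at oxygen path, -36.8 kcal/mol, and the exo substituted carbon at oxygen path, -36.8 kcal/mol, about the same; the endo substituted carbon at carbon path, -32.1 kcal/mol, and the exo substituted carbon at carbon path, -31.5 kcal/mol, about the same.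

Does the lower barrier go with the lower reaction energy here?

Among the four paths, in every pair that differs in both, the lower barrier in electronic energy above the separated molecules at ωB97M-V/def2-TZVP//B3LYP-D3(BJ)/def2-SVP in the gas phase goes with the lower reaction energy between the separate, relaxed molecules of the two sides; in two further pairs the barrier differs though the reaction energy does not.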